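`COC(=O)[C:5](C#N)=[N+:8]=[N-:6].C/[N:2]=[CH:1]/CC(F)F`

The bonds to make and to break all lie among the labelled atoms C5, N8, N6, C1 and N2 of `COC(=O)[C:5](C#N)=[N+:8]=[N-:6].C/[N:2]=[CH:1]/CC(F)F>>COC(=O)[C@@:5]1(C#N)[N:8]=[N:6][N:2](C)[C@@H:1]1CC(F)F`. As drawn, from left to right, this step is a 1,3-dipolar cycloaddition of a diazo compound to an imine.

Two bonds form: C5-C1 and N6-N2. Neither of the other drawn changes takes a bond apart: C5-N8 drops to a single bond, and C1-N2 drops to a single bond. N8-N6 is drawn as a double bond on both sides of the arrow.

Look at the diazo compound, `COC(=O)[C:5](C#N)=[N+:8]=[N-:6]`. Its carbon, C5, bears no hydrogen. It carries a methyl ester group through the carbonyl carbon, a cyano group, and the double bond to N8. N8 is the middle nitrogen and has the formal plus charge; N6 is the end nitrogen and has the formal minus charge.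

The imine, `C/[N:2]=[CH:1]/CC(F)F`, is a plain open-chain partner. N2 carries a methyl group. C1 carries one hydrogen and a methylene group, and that methylene leads on to a carbon bearing two fluorines and one hydrogen.

The two new bonds join the diazo carbon to the imine carbon and the end nitrogen to the imine nitrogen. The product has a new five-membered ring of two carbons and three nitrogens, with no formal charges left. In it C5 bears the ester group, the cyano group, N8 and C1, while C1 keeps its hydrogen and its side chain. N2 keeps its methyl group and now has single bonds to C1 and N6. The drawing gives a defined configuration at both C5 and C1.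

At the saddle point the reacting atoms form a ring of five atoms, with the ester carbonyl group s-cis to the reacting C5-N8 double bond.

Geometries from B3LYP-D3(BJ)/def2-SVP; on them electronic energies in the gas phase, barriers from the separated molecules.

The barrier of this step: 27.3 kcal/mol at M06-2X/def2-TZVP; 24.9 kcal/mol at ωB97M-V/def2-TZVP; the move, -2.4 kcal/mol.

Among the 61 steps of its class computed alike the median move is -1.8 kcal/mol; between -2.4 kcal/mol and -0.9 kcal/mol lie eight of ten: this step lies at the lower edge of that span.

What to allow for on a next step of this class computed alike: 0.9 kcal/mol around the barrier at M06-2X/def2-TZVP with the class's median added, as in eight of ten or more of these steps.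

For this step too the sum came within the allowance: 25.5 kcal/mol, 0.6 kcal/mol from its barrier at ωB97M-V/def2-TZVP; with nothing added the two barriers lie 2.4 kcal/mol apart; this step is itself among the 61 steps counted.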